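Start with what sits around the reacting atoms. In the dipole `C[N-:7][N+:6]#[C:8]C(F)(F)F`, C8 carries the trifluoromethyl group and N7, with its formal negative charge, carries a methyl group; N6 lies between them with the formal positive charge. In the alkyne `CS[C:5]#[C:4]C`, C5 bears the methylthio group and C4 a methyl group. The bond C8-C4 forms and the bond N7-C5 forms, giving the ring of `CSc1c(C)c(C(F)(F)F)nn1C`. At the transition state the reacting atoms make a ring of five atoms.

The forecaster reasoned that this kind of dipole is reactive and that an alkyne should be an acceptable partner for it. It reasoned that two substituents on the triple bond would add some cost. The forecaster thought that the trifluoromethyl group would help the dipole in one respect and hamper it in another. For the reaction energy, the forecaster argued that turning a triple bond and a dipole into an aromatic ring with two new sigma bonds should release a great deal of energy.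

How high is the climb? A convention is needed before any energy: what follows is electronic energy at ωB97M-V/def2-TZVP on geometries from B3LYP-D3(BJ)/def2-SVP in the gas phase wherever nothing else is named, with each barrier counted from the separated molecules. On that footing the saddle point stands for a 9.8 kcal/mol barrier in electronic energy above the separated molecules at ωB97M-V/def2-TZVP//B3LYP-D3(BJ)/def2-SVP in the gas phase. Concerning this height, the blind forecast of 14.0 kcal/mol for the barrier in electronic energy above the separated molecules at ωB97M-V/def2-TZVP//B3LYP-D3(BJ)/def2-SVP in the gas phase lies 4.2 kcal/mol over the calculated value. The product side comes out with a -116.7 kcal/mol reaction energy in electronic energy between the separate, relaxed molecules of the two sides at ωB97M-V/def2-TZVP//B3LYP-D3(BJ)/def2-SVP in the gas phase. The blind forecast of -75.0 kcal/mol for the reaction energy in electronic energy between the separate, relaxed molecules of the two sides at ωB97M-V/def2-TZVP//B3LYP-D3(BJ)/def2-SVP in the gas phase lies 41.7 kcal/mol over the calculated value.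

The same saddle point can be quoted in other kinds of energy. As a start, going from electronic energy to electronic energy with zero-point energy at B3LYP-D3(BJ)/def2-SVP in the gas phase moves the barrier, counted from the separated molecules, by 0.8 kcal/mol, which counts as about the same. Next, going from electronic energy to enthalpy at B3LYP-D3(BJ)/def2-SVP in the gas phase moves the barrier, counted from the separated molecules, by 0.4 kcal/mol, which counts as about the same. Free energy is a different matter: going from electronic energy to free energy (harmonic, 1 atm) at B3LYP-D3(BJ)/def2-SVP in the gas phase raises the barrier, counted from the separated molecules, by 15.4 kcal/mol. With the low modes treated after Grimme, the calculation has a 25.0 kcal/mol barrier in free energy (low modes after Grimme, 1 atm) above the separated molecules at ωB97M-V/def2-TZVP//B3LYP-D3(BJ)/def2-SVP in the gas phase. The standard state of a free energy fixes the pressure or concentration at which every species is taken, and for dissolved species the usual choice is a fixed molar concentration. With that choice the value becomes a 23.1 kcal/mol barrier in free energy (low modes after Grimme, 1 M) above the separated molecules at ωB97M-V/def2-TZVP//B3LYP-D3(BJ)/def2-SVP in the gas phase.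

From where is the count started? The two partners can form a complex on their way to the saddle point, and from there the step has a 15.2 kcal/mol barrier in electronic energy above the complex of the two partners at ωB97M-V/def2-TZVP//B3LYP-D3(BJ)/def2-SVP in the gas phase. In free energy from that same zero the result is a 16.6 kcal/mol barrier in free energy (low modes after Grimme, 1 atm) above the complex of the two partners at ωB97M-V/def2-TZVP//B3LYP-D3(BJ)/def2-SVP in the gas phase.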